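`COC(=O)C[C:6](CC(=O)OC)=[O+:1][O-:2].C[OH:4]`

Question: what does the step below change at its reacting atoms, and where does that step stand in its class? Two methylene groups sit on C6, each of them bearing a methyl ester group, and a methyl group sits on O4, in the reaction as drawn: `COC(=O)C[C:6](CC(=O)OC)=[O+:1][O-:2].C[OH:4]>>COC(=O)C[C:6](CC(=O)OC)([O:1][OH:2])[O:4]C`. The step drawn here, read from left to right, is an addition of the O-H bond of a single water or alcohol molecule across a carbonyl oxide, computed in the gas phase.

On the left stand two molecules. The first is the carbonyl oxide, with the chain C6, O1, O2 at its centre: C6 is double-bonded to O1, O1 carries a formal positive charge, and the terminal O2 carries a formal negative charge. The two methylene carbons complete the bonds of C6, which bears no hydrogen. The second molecule is methanol, whose O4 holds its methyl group and H4.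

On the right stands one neutral molecule. Two bonds form and one breaks. C6-O4 is the new bond that joins the two molecules. O4-H4 is lost, and O2-H4 is the new bond at the far end of the chain, as H4 passes from O4 to O2. C6-O1 drops to a single bond, and the formal charges on O1 and O2 are gone. C6 now has four single bonds, to the two methylene carbons, to O1 and to O4. O4 with its methyl group is a methoxy group on C6, and O1, O2 and H4 make up a hydroperoxy group on the same carbon.

The geometries come from B3LYP-D3(BJ)/def2-SVP and stay the same at both levels; each reaction energy is taken between the separate, relaxed molecules of the two sides; the energies are electronic, in the gas phase. For this step the calculation gives a reaction energy of -43.9 kcal/mol at B3LYP/def2-SVP and of -49.5 kcal/mol at B3LYP-D3(BJ)/def2-SVP; the shift is -5.6 kcal/mol. Over 95 counted steps of this class, the median shift is -4.5 kcal/mol, with eight of ten between -6.9 kcal/mol and -2.8 kcal/mol; this step is among those counted and lies inside that span. Given a further step of the class, the estimate of the reaction energy at B3LYP-D3(BJ)/def2-SVP is the value at B3LYP/def2-SVP less 4.5 kcal/mol, allowing 2.4 kcal/mol, that span's farthest reach from its median; that margin is on the change of level alone. Applied to this step, the rule turns -43.9 kcal/mol into -48.4 kcal/mol (less 4.5 kcal/mol), where B3LYP-D3(BJ)/def2-SVP gives -49.5 kcal/mol, a gap of 1.1 kcal/mol, inside the margin.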